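On seeing `COC(=O)[C:8]([C:5](CC#N)=[CH2:1])=[N+:2]=[N-:7]>>COC(=O)[C:8]1=[C:5](CC#N)[CH2:1][N:7]=[N:2]1`, the forecaster thought of the terminal nitrogen of the diazo group attacking the terminal carbon of the vinyl group.

As drawn, from left to right, this step is a 1,5-electrocyclisation of a vinyldiazo compound to a 3H-pyrazole.

Reading the drawing atom by atom fixes what has to happen. C1 is the methylene end of the vinyl group and is double-bonded to C5. C5 carries the cyanomethyl group and is joined to C8. C8 carries the ester group and the diazo unit, with N2 bound to it and N7 at the far end. The cyano group stands at the end of the cyanomethyl arm, and the ester is a methyl ester. The one bond drawn as new is C1-N7, between the two ends of this chain. No bond is drawn as broken. The product holds a five-membered ring. That ring runs from C1 through C5, C8 and N2 to N7 and back to C1. In it C1 is a saturated methylene carbon, C1-C5 and N2-C8 drop to single bonds and C5-C8 rises to a double bond. C8 keeps the ester group and C5 keeps the cyanomethyl group.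

The forecaster pictured C1, C5, C8, N2 and N7 as one conjugated array whose electrons would reorganise in a single movement. The forecaster reasoned that the ester group on C8 would stabilise the diazo reactant by drawing charge from the diazo carbon. That stabilisation should make the reactant reluctant to give up its diazo character and should push the barrier upward. The cyanomethyl group on C5 was thought to have little effect on the barrier. The forecaster assumed a small cost in free energy for reaching the conformation that turns C1 toward N7. The loss of delocalisation along the linear diazo unit should add to the barrier, and the entropic cost of closing a ring should add to it as well. From these items the forecaster inferred a figure for the barrier in free energy. The forecaster expected the forming bond to be stretched beyond the final single bond at the transition state, since N7 should still be largely pi-bonded to N2. The reaction should be clearly downhill and the new bond should be partly formed at the saddle point. From that the forecaster concluded that the transition state would sit in the middle of the path.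

The optimised saddle point has a single imaginary frequency of 517i cm-1. For the energies, barriers are counted from the reactant at its lowest located minimum; unless something else is named they are given in free energy (low modes after Grimme, 1 atm), in the gas phase, at ωB97M-V/def2-TZVP//B3LYP-D3(BJ)/def2-SVP. The balance of the step stands at a reaction energy of -7.3 kcal/mol in free energy (low modes after Grimme, 1 atm) between the separate, relaxed molecules of the two sides at ωB97M-V/def2-TZVP//B3LYP-D3(BJ)/def2-SVP in the gas phase.

The medium comes next. Going from the gas phase to a conductor-like polarizable continuum model of acetonitrile at B3LYP-D3(BJ)/def2-SVP, in electronic energy, moves the barrier, counted from the reactant at its lowest located minimum, by 0.7 kcal/mol, which counts as about the same. Then going from the gas phase to the SMD (solvation model based on density) continuum model of acetonitrile at B3LYP-D3(BJ)/def2-SVP, in electronic energy, lowers the barrier, counted from the reactant at its lowest located minimum, by 1.6 kcal/mol. The other solvent receives both treatments as well: going from the gas phase to a conductor-like polarizable continuum model of toluene at B3LYP-D3(BJ)/def2-SVP, in electronic energy, moves the barrier, counted from the reactant at its lowest located minimum, by 0.4 kcal/mol, which counts as about the same, and going from the gas phase to the SMD (solvation model based on density) continuum model of toluene at B3LYP-D3(BJ)/def2-SVP, in electronic energy, moves the barrier, counted from the reactant at its lowest located minimum, by 0.8 kcal/mol, which counts as about the same.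

The height of the barrier is the next question. With the saddle point and the minima on both sides kept as optimised at B3LYP-D3(BJ)/def2-SVP, the barrier in free energy (low modes after Grimme, 1 atm) above the reactant at its lowest located minimum in the gas phase comes to 27.3 kcal/mol at B3LYP-D3(BJ)/def2-SVP, 25.2 kcal/mol at B3LYP-D3(BJ)/6-31G(d), 28.7 kcal/mol at ωB97X-D/6-311+G(d,p), 29.3 kcal/mol at ωB97X-D/def2-SVP and 28.4 kcal/mol at ωB97M-V/def2-TZVP. The blind forecast of 23.0 kcal/mol for the barrier in free energy (low modes after Grimme, 1 atm) above the reactant at its lowest located minimum at ωB97M-V/def2-TZVP//B3LYP-D3(BJ)/def2-SVP in the gas phase lies 5.4 kcal/mol under the calculated value.

Now the forming bond itself. The path ends with C1-N7 at 1.46 Å at the product end of the path. The transition state then stands with C1-N7 at 2.13 Å at the transition state. The forecast of 2.05 Å for C1-N7 is 0.08 Å shorter than the calculated value and counts as a hit.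

To follow the bonds along the chain, the bond orders are of Wiberg's kind, in the IAO basis and the charges are IAO charges, at B3LYP-D3(BJ)/def2-SVP. The new bond reaches a bond order of 0.47 for C1-N7 at the transition state. Along the carbon framework the calculation has a bond order of 1.34 for C5-C8 and a bond order of 1.43 for C1-C5. Between the two nitrogens stands a bond order of 2.12 for N2-N7. The atom C1 carries -0.33 e on C1 at the reactant end of the path and -0.33 e on C1 at the transition state. The atom N7 carries -0.05 e on N7 at the reactant end of the path and -0.06 e on N7 at the transition state. C1-N7 stands at 42% of its change in bond order. Along the path the bonds change in one stage. On where the saddle point sits along the path, the blind forecast that the transition state would be central holds: the saddle point is central.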